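`CC(=O)c1ccc([C:9](=O)[O:8]/[CH:3]=[CH:1]\[C:6](C)=[O:5])cc1>>CC(=O)c1ccc([C:9](=O)[O:5]/[C:6](C)=[CH:1]\[CH:3]=[O:8])cc1`

`C[C:6](=[O:5])/[CH:1]=[CH:3]\[O:8][C:9](=O)C1CCCC1>>C/[C:6]([O:5][C:9](=O)C1CCCC1)=[CH:1]/[CH:3]=[O:8]`

Taken from left to right as drawn, the one reaction is a 1,5-shift of an acyl group between the two oxygens of an enol ester of a 1,3-dicarbonyl compound and so is the other.

Both the 4-acetylphenyl member and the cyclopentyl member are built on one chain of atoms, O5, C6, C1, C3, O8, with a methyl group on C6 and an acyl carbon, C9, bonded to one of the two chain oxygens. On the left-hand side of each reaction stands an enol ester whose ester oxygen is O8, on C3, with C6 as a ketone carbon and O5 as its carbonyl oxygen. On the right-hand side stands an isomeric enol ester whose ester oxygen is O5, on C6, with C3 as an aldehyde carbon and O8 as its carbonyl oxygen. In both reactions the O5-C9 bond is new on the right-hand side, and the O8-C9 bond is gone. C6-C1 rises to a double bond, and so does C3-O8. O5-C6 drops to a single bond, and so does C1-C3. The one group changed from member to member is the group on C9. On the left-hand side and on the right-hand side alike it sits directly on C9, an atom whose bonds change. The 4-acetylphenyl member has a benzene ring in this position, with an acetyl group para to the point of attachment. The cyclopentyl member has a saturated five-membered ring there.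

A difference of 1.0 kcal/mol or less is too close to call; above that, the lower reaction energy is the more negative or less positive one; structures are not part of the comparison: reactants and products are those optimised at B3LYP-D3(BJ)/def2-SVP for both levels; both reaction energies are defined alike: the difference between the reactant and the product, each at its lowest located minimum, with the left-hand side subtracted; the reaction energies compared are electronic ones, for the gas phase.

At M06-2X/def2-TZVP, 5.2 kcal/mol is computed as the reaction energy of the 4-acetylphenyl member, 3.1 kcal/mol as that of the cyclopentyl member; the difference comes to 2.1 kcal/mol, and the lower value belongs to the cyclopentyl member.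

Taken at ωB97M-V/def2-TZVP, the reaction energy is 5.4 kcal/mol in the 4-acetylphenyl member's case and 3.1 kcal/mol in the cyclopentyl member's; the difference comes to 2.3 kcal/mol, and the lower value belongs to the cyclopentyl member.

The difference, the cyclopentyl member's reaction energy less the 4-acetylphenyl member's, is itself a reaction energy: that of a formal exchange, the cyclopentyl member's reaction run forwards and the 4-acetylphenyl member's run backwards.

Between M06-2X/def2-TZVP and ωB97M-V/def2-TZVP the shifts in reaction energy are +0.2 kcal/mol for the 4-acetylphenyl member, 0.0 kcal/mol for the cyclopentyl member; the difference was -2.1 kcal/mol and becomes -2.3 kcal/mol: a change of 0.2 kcal/mol.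

The count for this class covers 310 pairs built from 234 reactions: 0.2 kcal/mol is the median size of a difference's change, 0.1 kcal/mol that of a reaction energy's shift; in eight pairs out of ten the change is 0.3 kcal/mol or less; for the 93 pairs that can be ranked at M06-2X/def2-TZVP, the ranking at ωB97M-V/def2-TZVP is the same in 84, reversed in none and too close to call in 9; this pair was itself counted.

Looking ahead to the next pair of this class, the difference at ωB97M-V/def2-TZVP can be put equal to the one at M06-2X/def2-TZVP, a rule that is off by 0.3 kcal/mol or less eight times out of ten; the ranking is kept in 84 of 93 ranked pairs; for a single reaction energy the median shift, 0.1 kcal/mol, is not above the 0.2 kcal/mol by which a difference changes; the counts compare one setting with the other and give no verdict on either level.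

The rule, applied to this pair, misses by 0.2 kcal/mol, within the 0.3 kcal/mol allowed; at M06-2X/def2-TZVP as at ωB97M-V/def2-TZVP, the lower reaction energy belongs to the cyclopentyl member.

How often such an estimate holds was counted on some computed cases of the class; for further cases it may hold less often.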